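`COC(=O)[C:1]#[N+:2][O-:6].CC(=O)N=[C:8]=[O:7]`

Five atoms make up the ring in which the bonds change: C1, N2, O6, C8 and O7. The step as drawn is `COC(=O)[C:1]#[N+:2][O-:6].CC(=O)N=[C:8]=[O:7]>>COC(=O)[c:1]1[n:2][o:6]/[c:8](=N\C(C)=O)[o:7]1`. On the left, C1 carries the ester group and is bonded to N2, and N2 carries O6, which has the formal negative charge. In the other partner, C8 is bonded to O7 and to the nitrogen that bears the acetyl group. Two bonds form, C1-O7 and O6-C8, while C1-N2 drops to a double bond and O7-C8 drops to a single bond. On the right, C8 keeps a double bond to that nitrogen, outside the ring. As drawn, from left to right, this step is a 1,3-dipolar cycloaddition of a nitrile oxide to an isocyanate. This way round at the carbon-oxygen double bond is one of several ways in which these two partners could add: at either double bond of the isocyanate group, and either way round at each; calculation alone does not settle which way such partners take in an experiment.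

Anyone deciding whether to try this has three questions. How high is the saddle point? Which of several numbers do I quote as the barrier? Where does the step end?

Unless something else is named, an energy here is an electronic energy at ωB97M-V/def2-TZVP on geometries from B3LYP-D3(BJ)/def2-SVP in the gas phase and a barrier is counted from the separated molecules. The plain electronic figure is the place to start, and the step faces a barrier of 28.5 kcal/mol at ωB97M-V/def2-TZVP//B3LYP-D3(BJ)/def2-SVP in the gas phase, in electronic energy, above the separated molecules. Zero-point energy comes in next, with a barrier of 28.6 kcal/mol at ωB97M-V/def2-TZVP//B3LYP-D3(BJ)/def2-SVP in the gas phase, in electronic energy with zero-point energy, above the separated molecules. Enthalpy is the following kind, with a barrier of 28.2 kcal/mol at ωB97M-V/def2-TZVP//B3LYP-D3(BJ)/def2-SVP in the gas phase, in enthalpy, above the separated molecules. The enthalpy of activation is the heat that the molecules take up at constant pressure in going from the separated partners to the saddle point. As a check on that kind, at B3LYP-D3(BJ)/def2-SVP in the gas phase, enthalpy in place of electronic energy moves the barrier, counted from the separated molecules, by 0.3 kcal/mol: the two values count as about the same.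

Free energy is the next kind, and the harmonic treatment gives a barrier of 41.1 kcal/mol at ωB97M-V/def2-TZVP//B3LYP-D3(BJ)/def2-SVP in the gas phase, in free energy (harmonic, 1 atm), above the separated molecules. The same comparison with the electronic figure reads like this at the geometry level: at B3LYP-D3(BJ)/def2-SVP in the gas phase, free energy (harmonic, 1 atm) in place of electronic energy raises the barrier, counted from the separated molecules, by 12.6 kcal/mol. A separate treatment of the low modes brings a barrier of 42.1 kcal/mol at ωB97M-V/def2-TZVP//B3LYP-D3(BJ)/def2-SVP in the gas phase, in free energy (low modes after Grimme, 1 atm), above the separated molecules. The standard state is the remaining choice. With those low modes it gives a barrier of 40.2 kcal/mol at ωB97M-V/def2-TZVP//B3LYP-D3(BJ)/def2-SVP in the gas phase, in free energy (low modes after Grimme, 1 M), above the separated molecules. With harmonic modes it gives a barrier of 39.2 kcal/mol at ωB97M-V/def2-TZVP//B3LYP-D3(BJ)/def2-SVP in the gas phase, in free energy (harmonic, 1 M), above the separated molecules.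

That leaves the end of the path, the ring on the right of the drawing. The step has a reaction energy of -20.3 kcal/mol at ωB97M-V/def2-TZVP//B3LYP-D3(BJ)/def2-SVP in the gas phase, in electronic energy, between the minima at the two ends of the path. The step also shows a reaction energy of -7.4 kcal/mol at B3LYP-D3(BJ)/def2-SVP in the gas phase, in electronic energy, between the minima at the two ends of the path.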